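Which bonds have to be made and broken in `[F:7][C:1][F:3].CCOC(C)(C)[C:8]#[CH:2]>>CCOC(C)(C)[C:8]1=[CH:2][C@:1]1([F:7])[F:3]`: C1-C2, C1-C8, anything else, and what does the calculation say about the barrier of this step?

The step drawn here, read from left to right, is an addition of a singlet carbene to an alkyne (a cyclopropene forms).

Start with the bonds. Two bonds form, C1-C2 and C1-C8, and both of them end on the same atom, C1. None is drawn as breaking. C2-C8 is drawn as a triple bond in the alkyne and as a double bond in the product.

Now the molecules. The carbene is difluorocarbene, `[F:7][C:1][F:3]`: C1 is its one carbon, and F7 and F3 are the two fluorine atoms on it. The alkyne is `[CH:2]#[C:8]C(C)(C)OCC`, with its triple bond at the end of the chain. C2 is the terminal carbon and bears one hydrogen. C8 bears a carbon that carries two methyl groups and an ethoxy group. In the product, `CCOC(C)(C)[C:8]1=[CH:2][C:1]1([F:7])[F:3]`, C1, C2 and C8 make up a three-membered ring. C1 is bonded to four atoms there, while C2 and C8 are each bonded to three.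

The barriers told here are electronic energies, all at B3LYP-D3(BJ)/def2-SVP; the geometries are those optimised in the gas phase, and a solvent model enters by single-point energies on them; every barrier is taken from the separated molecules.

From the gas phase to a conductor-like polarizable continuum model of acetonitrile this step's barrier goes from 4.9 kcal/mol to 6.2 kcal/mol: the change of medium shifts the barrier by +1.3 kcal/mol.

Across the 101 steps counted in this class, a median shift of +1.3 kcal/mol is found, and a span of +0.9 kcal/mol to +1.7 kcal/mol for eight of ten; this step belongs to those counted and lies within that span.

When a further step of the class is taken up, its barrier in the gas phase plus 1.3 kcal/mol stands for the one in the conductor-like model of acetonitrile, the margin being 0.4 kcal/mol, the farthest that the span runs from its median; the margin takes up the spread of the shift: how near a continuum model comes to a real solvent is another matter.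

Put to this step, the rule gives 4.9 kcal/mol plus 1.3 kcal/mol, or 6.2 kcal/mol: to the tenth the barrier computed in the conductor-like model of acetonitrile; the barrier in the gas phase, left as it is, lies 1.3 kcal/mol from the value computed in the conductor-like model of acetonitrile. This step's gas-phase barrier is better taken from ωB97M-V/def2-TZVP, which on the same geometries gives 11.9 kcal/mol.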